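`[CH2:5]=[CH:7][CH:9]=[CH2:2].CC(=O)OC[CH:4]=[O:6]`

Notes to self on one change in a diene and aldehyde ring closure. C5, one end of the diene, carries a hydrogen in one member and a methoxy group in the other; its partner, the aldehyde carbon C4, carries the acetoxymethyl group in both. The hydrogen member as drawn: `[CH2:5]=[CH:7][CH:9]=[CH2:2].CC(=O)OC[CH:4]=[O:6]>>CC(=O)OC[C@H:4]1[CH2:5][CH:7]=[CH:9][CH2:2][O:6]1`. The methoxy member has the diene `CO/[CH:5]=[CH:7]/[CH:9]=[CH2:2]` in its place, with the same aldehyde `CC(=O)OC[CH:4]=[O:6]`. C5-C4 forms and C2-O6 forms, closing a six-membered ring that holds one oxygen. C4-O6, C5-C7 and C2-C9 drop to single bonds and C7-C9 rises to a double bond. The varied group therefore sits directly on an atom that gains a bond. The transition state of each member is exo, with the acetoxymethyl group as reference and the reacting atoms in a ring of six.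

The forecaster expected the methoxy group to make the diene more willing to give electrons to the carbonyl. It reasoned that C5 would turn tetrahedral and that the methoxy group would leave conjugation with C7, C9 and C2. The forecaster thought the benefit would then be one of overall electron supply. It also expected some penalty where substituted C5 meets substituted C4. The forecaster concluded that the electron supply should outweigh the rest, that the methoxy member should have the lower barrier, and that the placement on C5 should keep the gap down.

Unless something else is named, barriers are counted from the separated molecules and given in electronic energy, in the gas phase, at ωB97M-V/def2-TZVP//B3LYP-D3(BJ)/def2-SVP. The blind forecast that the methoxy member would have the lower barrier does not hold: the barrier in electronic energy above the separated molecules at ωB97M-V/def2-TZVP//B3LYP-D3(BJ)/def2-SVP in the gas phase for the methoxy member, 29.6 kcal/mol, is higher than that for the hydrogen member, 25.9 kcal/mol. On the size of the gap, the blind forecast of 2.0 kcal/mol for the gap by which the methoxy member would lie below the other, both barriers taken in electronic energy above the separated molecules at ωB97M-V/def2-TZVP//B3LYP-D3(BJ)/def2-SVP in the gas phase, came out 5.7 kcal/mol too large. From one member to the other, the barrier in electronic energy above the separated molecules at ωB97M-V/def2-TZVP//B3LYP-D3(BJ)/def2-SVP in the gas phase of the methoxy member lies 3.7 kcal/mol above that of the hydrogen member.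

Now the two transition states. Charges are IAO charges and bond orders are Wiberg bond orders in the IAO basis, at B3LYP-D3(BJ)/def2-SVP. Start at the carbon with the varied group. The bond to ask about there is C5-C4, and it comes with the two atoms of the other new bond: the two members are about the same in the share of its change in bond order that C5-C4 has made, the charge on C2 and the charge on O6, all at the transition state. Next is C2-O6 on its own: the share of its change in bond order that C2-O6 has made at the transition state of the hydrogen member, 36%, is smaller than that at the transition state of the methoxy member, 43%. Reading the two new bonds against each other, at the transition state of the methoxy member, C5-C4 and C2-O6 are about equally far along. As for position on the path, the transition state is central in both members.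

Back to C5 itself, the atom that bears the change: the charge on C5 at the transition state of the methoxy member, 0.06 e, is more positive than that at the transition state of the hydrogen member, -0.30 e. Its partner C4 comes next: the charge on C4 at the transition state of the methoxy member, 0.12 e, is more negative than that at the transition state of the hydrogen member, 0.15 e.

Then where the step ends: the reaction energy in electronic energy between the separate, relaxed molecules of the two sides at ωB97M-V/def2-TZVP//B3LYP-D3(BJ)/def2-SVP in the gas phase for the methoxy member, -24.2 kcal/mol, is higher than that for the hydrogen member, -27.8 kcal/mol. One more pair of barriers to keep for later: the barrier in electronic energy above the separated molecules at B3LYP-D3(BJ)/def2-SVP in the gas phase for the hydrogen member, 19.9 kcal/mol, is lower than that for the methoxy member, 23.3 kcal/mol.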